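In `[CH2:8]=[CH:4]COc1c(cc(c([c:7]1)OC)C(=O)[C@@H](O)Cc1ccc(O)cc1)CC=C(C)C>>c1(cc(c(OC)[c:7]2[CH2:8][CH:4]COc21)C([C@H](Cc1ccc(O)cc1)O)=O)CC=C(C)C`, C7 is a carbon of the benzene ring with an open valence and no hydrogen. Its two ring neighbours carry a methoxy group and the allyloxy oxygen. The ketone side chain stands on the ring carbon next to the methoxy carbon, and the prenyl group on the ring carbon next to the allyloxy carbon. In the allyl chain, C8 is the terminal methylene, double-bonded to C4; C4 holds one hydrogen and the methylene bound to oxygen. The step is an attack of an aryl radical on an allyl group that closes a six-membered ring. One bond forms, C8-C7, and C8-C4 drops to a single bond. The new ring runs through C7, C8, C4, the oxygen-bound methylene, the oxygen and the ring carbon that bears this oxygen. The product has its radical centre on C4, a ring carbon flanked by two methylene groups.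

How long is C8-C4 in the reactant, and what do the two bonds measure at the saddle point? The reactant shows C8-C4 at 1.32 Å at the path's reactant end. The computation gives C8-C7 measuring 2.27 Å in the transition state, beside a C8-C4 distance of 1.35 Å in the transition state. The ring-closed structure has C8-C7 measuring 1.51 Å at the product end and a C8-C4 distance of 1.48 Å at the path's product end.

What does the ring closure cost in energy, and what is the balance of the step? Throughout, barriers count from the minimum on the reactant side, as gas-phase electronic energy. Both geometries and energies were taken from a neural network potential, OrbMol v2. Closing the ring requires a barrier of 9.1 kcal/mol. This step carries a reaction energy that comes to -35.7 kcal/mol from the first minimum to the last. The path was traced from one starting conformer. The potential stands in for ωB97M-V with def2-TZVPD.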